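Two bonds have to be made in `Br[C:3]#[N+:4][O-:5].CS[C:2]1=[CH:1]C(=O)CCC1>>CS[C@:2]12CCCC(=O)[C@H:1]1[C:3](Br)=[N:4][O:5]2`: C3-C1 and O5-C2. The step drawn here, read from left to right, is a 1,3-dipolar cycloaddition of a nitrile oxide to an alkene. Partner A is `[O-:5][N+:4]#[C:3]Br`, which bears C3, N4 and O5, and partner B is `CS[C:2]1=[CH:1]C(=O)CCC1`, which bears C1 and C2. In partner A, C3 carries the bromine, and C3-N4 is drawn triple and stands double in the product. In partner B, C1-C2 is the double bond of a ring of six atoms, and it drops to a single bond. C2 bears the methylsulfanyl group, while C1 bears a hydrogen and stands next to the ketone carbonyl. The new ring runs through C1, C2, O5, N4 and C3.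

A careful reader needs several things settled here. Do the two new bonds grow at one pace? Does anything stand between the two ends of the path? What does the crossing cost, and where does it end?

Geometry comes ahead of any energy. The optimised saddle point has C3-C1 at 2.20 Å and O5-C2 at 2.46 Å at the transition state. The product end of the path has C3-C1 measuring 1.51 Å at the product end of the path and O5-C2 measuring 1.45 Å. Lengths of a carbon-carbon and a carbon-oxygen contact are hard to set side by side, so the next question is how far each has come in bond order. Bond orders are Wiberg bond orders in the IAO basis and charges are IAO charges, at B3LYP-D3(BJ)/def2-SVP. The bond order of O5-C2 at the transition state, 0.17, is smaller than that of C3-C1, 0.28. C3-C1 has made 29% of its change in bond order at the transition state, and O5-C2 has made 18% of its change in bond order. Along the path O5-C2 lags behind C3-C1. And the bonds that were there from the start? The transition state has a bond order of 2.07 for C3-N4 at the transition state, a bond order of 1.48 for C1-C2 and a bond order of 1.37 for O5-N4.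

How is the motion across the saddle shared out? The structure has a single imaginary frequency of 372i cm-1. C3-C1 makes up 71% of the stretching of the two forming bonds in the imaginary mode, and O5-C2 makes up 29% of the stretching of the two forming bonds in the imaginary mode. Is there any halt along the way, and where does the saddle lie? Along the path the bonds change in one stage, and the saddle point is early.

Now the cost. Here the level is ωB97M-V/def2-TZVP//B3LYP-D3(BJ)/def2-SVP in the gas phase, energies are told in electronic energy and a barrier is measured from the complex of the two partners, save where something else is named. The calculation gives a barrier of 14.4 kcal/mol in electronic energy above the complex of the two partners at ωB97M-V/def2-TZVP//B3LYP-D3(BJ)/def2-SVP in the gas phase. What does it take to bend each partner into shape? The electronic distortion energy of partner A at B3LYP-D3(BJ)/def2-SVP in the gas phase, 16.4 kcal/mol, is larger than that of partner B, 4.0 kcal/mol. Against that stands an electronic interaction energy of -19.1 kcal/mol between the two distorted partners at the transition state at B3LYP-D3(BJ)/def2-SVP in the gas phase. Where does the step end? Next comes a reaction energy that comes to -44.4 kcal/mol in electronic energy between the minima at the two ends of the path at ωB97M-V/def2-TZVP//B3LYP-D3(BJ)/def2-SVP in the gas phase.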